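In `CC(=O)/[CH:1]=[N+:9](\C)[CH2-:6].N#C/[CH:4]=[CH:5]\C#N>>CC(=O)[C@@H:1]1[N:9](C)[CH2:6][C@H:5](C#N)[C@@H:4]1C#N`, what has to happen at C1-C4, C6-C5 and C4-C5, and what barrier comes with it?

The step drawn here, read from left to right, is a 1,3-dipolar cycloaddition of an azomethine ylide to an alkene.

Let us take the bonds one at a time. Two bonds have to be made, C1-C4 and C6-C5, and neither exists in the reactants. C4-C5 drops to a single bond, and so does C1-N9. Nothing is broken outright in this step.

Now look at what each molecule brings. One of them is `CC(=O)/[CH:1]=[N+:9](\C)[CH2-:6]`, and its reacting atoms are C1, N9 and C6. C1 carries one hydrogen and an acetyl group, and it is joined to N9 by a double bond as drawn. N9 bears a methyl group and the formal positive charge. C6 is attached to N9; it is a methylene end with the formal negative charge. The other molecule is `N#C/[CH:4]=[CH:5]\C#N`, a small alkene. C4 and C5 are the two carbons of its double bond, each carries one hydrogen and one cyano group, and the two cyano groups stand on the same side of that double bond as drawn. Neither molecule holds a ring.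

The product is `CC(=O)[C@H:1]1[C@@H:4](C#N)[C@@H:5](C#N)[CH2:6][N:9]1C`, and what is new in it is a saturated five-membered ring with one nitrogen. In that product C1 bears the acetyl group, C4 and C5 each bear a cyano group, C6 is a ring methylene, and N9 is a neutral ring nitrogen with its methyl group. C1, C4 and C5 are stereocentres as drawn. The transition state of this step is endo, with the acetyl carbonyl group s-cis to the reacting C1-N9 double bond.

Gas phase, electronic energies, barriers from the complex of the two partners; the geometries come from B3LYP-D3(BJ)/def2-SVP. From the separated molecules this step's barrier at B3LYP/def2-SVP reads 1.6 kcal/mol; they first bind to a complex 1.5 kcal/mol below them, and from that complex the barriers here are counted. Keep basis-set superposition in mind: with a double-zeta basis, partners that sit close use each other's basis functions, so the complex and the saddle point both come out a few kcal/mol too low relative to the separated molecules. Between B3LYP/def2-SVP and B3LYP-D3(BJ)/def2-SVP this step's barrier moves by -1.4 kcal/mol: from 3.1 kcal/mol to 1.7 kcal/mol. That move has a median of -2.1 kcal/mol in its class (308 steps computed alike) and runs from -3.2 kcal/mol to -1.3 kcal/mol in eight of ten: this step lies inside that span. A next step of this class computed alike: its barrier at B3LYP/def2-SVP plus the class's median, give or take 1.1 kcal/mol, is what to expect at B3LYP-D3(BJ)/def2-SVP: it held in eight of ten or more of these steps. For this step too the sum came within the allowance: 1.0 kcal/mol, 0.7 kcal/mol from its barrier at B3LYP-D3(BJ)/def2-SVP; with nothing added the two barriers lie 1.4 kcal/mol apart; this step is itself among the 308 steps counted.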